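I start with the two molecules of `C/[CH:6]=[CH:4]/[CH:7]=[CH2:9].Brc1ccc(C[CH:2]=[O:3])cc1>>C[C@H:6]1[CH:4]=[CH:7][CH2:9][O:3][C@@H:2]1Cc1ccc(Br)cc1`. On the diene side, C6 carries a methyl group and a hydrogen, and it is double-bonded to C4. C4 is joined to C7, and C7 is double-bonded to C9. C9 is a bare methylene end with no substituent. On the other side, C2 is an aldehyde carbon. It bears one hydrogen and a methylene group, and that methylene leads to a benzene ring with bromine at the opposite ring position. O3 is double-bonded to C2 and carries nothing else.

Now the bonds. The product has a ring of six atoms as drawn: C6, C4, C7, C9, O3 and C2. C6-C2 forms. C9-O3 forms. C2-O3 drops to a single bond. C6-C4 drops to a single bond, C7-C9 drops to a single bond, and C4-C7 rises to a double bond. The methyl group stays on C6 and the methylene arm stays on C2, so these two groups stand on neighbouring ring atoms.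

As drawn, from left to right, this step is a hetero-Diels-Alder reaction of a diene with a heterodienophile.

I take the saddle point of this step. It is the exo transition state, and the reacting atoms form a ring of six atoms there. That saddle point and the minima on both sides were optimised at B3LYP-D3(BJ)/def2-SVP in the gas phase. Every other level here is a single point on those same structures. Two things are open. What does each other level do to the barrier? And how high is the barrier at each level?

Unless something else is named, an energy here is an electronic energy at B3LYP-D3(BJ)/def2-SVP in the gas phase and a barrier is counted from the separated molecules.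

I take the shifts now, and I begin with the three levels that share one basis set. Going from B3LYP-D3(BJ)/def2-SVP to B3LYP/6-31G(d)//B3LYP-D3(BJ)/def2-SVP, in electronic energy in the gas phase, raises the barrier, counted from the separated molecules, by 10.2 kcal/mol. I note that and move on. Going from B3LYP-D3(BJ)/def2-SVP to B3LYP-D3(BJ)/6-31G(d)//B3LYP-D3(BJ)/def2-SVP, in electronic energy in the gas phase, moves the barrier, counted from the separated molecules, by 1.0 kcal/mol: the two values count as about the same. Then going from B3LYP-D3(BJ)/def2-SVP to M06-2X/6-31G(d)//B3LYP-D3(BJ)/def2-SVP, in electronic energy in the gas phase, raises the barrier, counted from the separated molecules, by 2.1 kcal/mol. Now the two levels that share the other basis set. Going from B3LYP-D3(BJ)/def2-SVP to B3LYP-D3(BJ)/def2-TZVP//B3LYP-D3(BJ)/def2-SVP, in electronic energy in the gas phase, raises the barrier, counted from the separated molecules, by 4.2 kcal/mol. Then going from B3LYP-D3(BJ)/def2-SVP to ωB97X-D/def2-TZVP//B3LYP-D3(BJ)/def2-SVP, in electronic energy in the gas phase, raises the barrier, counted from the separated molecules, by 7.3 kcal/mol.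

With the shifts in hand, I want the barriers themselves. My starting value is a 19.5 kcal/mol barrier at B3LYP-D3(BJ)/def2-SVP in the gas phase, in electronic energy, above the separated molecules. In the same order, I write down a 29.7 kcal/mol barrier at B3LYP/6-31G(d)//B3LYP-D3(BJ)/def2-SVP in the gas phase, in electronic energy, above the separated molecules. Then comes an 18.5 kcal/mol barrier at B3LYP-D3(BJ)/6-31G(d)//B3LYP-D3(BJ)/def2-SVP in the gas phase, in electronic energy, above the separated molecules. The third entry is a 21.6 kcal/mol barrier at M06-2X/6-31G(d)//B3LYP-D3(BJ)/def2-SVP in the gas phase, in electronic energy, above the separated molecules. The other basis set brings a 23.7 kcal/mol barrier at B3LYP-D3(BJ)/def2-TZVP//B3LYP-D3(BJ)/def2-SVP in the gas phase, in electronic energy, above the separated molecules. The list closes with a 26.8 kcal/mol barrier at ωB97X-D/def2-TZVP//B3LYP-D3(BJ)/def2-SVP in the gas phase, in electronic energy, above the separated molecules.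

Now the two ends of the path. What separates the product from the starting molecules at each level? My starting value is a reaction energy of -26.5 kcal/mol at B3LYP-D3(BJ)/def2-SVP in the gas phase, in electronic energy, between the separate, relaxed molecules of the two sides. I keep the same order and write down a reaction energy of -17.6 kcal/mol at B3LYP/6-31G(d)//B3LYP-D3(BJ)/def2-SVP in the gas phase, in electronic energy, between the separate, relaxed molecules of the two sides. Then comes a reaction energy of -26.6 kcal/mol at B3LYP-D3(BJ)/6-31G(d)//B3LYP-D3(BJ)/def2-SVP in the gas phase, in electronic energy, between the separate, relaxed molecules of the two sides. The third entry is a reaction energy of -33.3 kcal/mol at M06-2X/6-31G(d)//B3LYP-D3(BJ)/def2-SVP in the gas phase, in electronic energy, between the separate, relaxed molecules of the two sides. The other basis set brings a reaction energy of -19.3 kcal/mol at B3LYP-D3(BJ)/def2-TZVP//B3LYP-D3(BJ)/def2-SVP in the gas phase, in electronic energy, between the separate, relaxed molecules of the two sides. The list closes with a reaction energy of -25.9 kcal/mol at ωB97X-D/def2-TZVP//B3LYP-D3(BJ)/def2-SVP in the gas phase, in electronic energy, between the separate, relaxed molecules of the two sides.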